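On seeing `COC(=O)[C:6]1=[C:3](C2CCC2)[N:4](C)[C:2](=[O:8])[C:10]1=[O:9]>>COC(=O)[C:6](/[C:3](C1CCC1)=[N:4]/C)=[C:10]=[O:9].[C-:2]#[O+:8]`, the forecaster pictured one single motion of the five-membered ring.

As drawn, from left to right, this step is a loss of carbon monoxide from a pyrrole-2,3-dione to an imidoylketene.

What can be read off the drawing? The ring holds C6, C3, N4, C2 and C10. C2 carries O8 and stands between N4 and C10. C10 carries O9 and is joined to C6, which bears the ester group. C6 is double-bonded to C3, which bears the cyclobutyl group, and N4 bears a methyl group. N4-C2 and C2-C10 both break, so C2 leaves the ring with O8 as carbon monoxide. In the open chain that remains, N4-C3 rises to a double bond, C6-C3 drops to a single bond and C10-C6 rises to a double bond, while in the carbon monoxide C2-O8 rises to a triple bond.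

Which of the two ring bonds at C2 should give way more easily? The forecaster reasoned that C2-C10 joins two carbonyl carbons and would be a weak, polarized single bond. It expected that bond to stretch a long way by the transition state. The forecaster judged that N4-C2 would resist, since it should keep partial double-bond character from the nitrogen lone pair. It expected that bond to be stretched only modestly at the transition state.

What should the whole event cost, and where should the transition state lie? The forecaster inferred the height of the barrier from the strong heating that it thought such rings would need. The forecaster concluded that the transition state would be central, since one bond should be almost gone, the other should be largely intact and the ketene should be only partly made.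

How high is the climb? Unless something else is named, an energy here is a free energy (harmonic, 1 M) at ωB97M-V/def2-TZVP on geometries from B3LYP-D3(BJ)/def2-SVP in the gas phase, and a barrier is counted from the minimum at the reactant end of the path. The step as a whole comes with a reaction energy in free energy (harmonic, 1 M) between the minima at the two ends of the path at ωB97M-V/def2-TZVP//B3LYP-D3(BJ)/def2-SVP in the gas phase that comes to 19.7 kcal/mol. For the climb itself, the calculation gives a barrier of 39.9 kcal/mol in free energy (harmonic, 1 M) above the minimum at the reactant end of the path at ωB97M-V/def2-TZVP//B3LYP-D3(BJ)/def2-SVP in the gas phase. The blind forecast of 34.0 kcal/mol for the barrier in free energy (harmonic, 1 M) above the minimum at the reactant end of the path at ωB97M-V/def2-TZVP//B3LYP-D3(BJ)/def2-SVP in the gas phase was 5.9 kcal/mol too low.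

What kind of path is it? The path runs in two stages through a single transition state, with no minimum between them.

How long are the two ring bonds at C2? On the nitrogen side, the optimised structures have N4-C2 measuring 1.40 Å at the reactant end of the path and N4-C2 measuring 2.09 Å at the transition state. The forecast of 1.68 Å for N4-C2 was 0.41 Å too short.

The carbonyl side comes next, with C2-C10 measuring 1.56 Å at the reactant end of the path and C2-C10 measuring 2.29 Å at the transition state. The forecast of 2.05 Å for C2-C10 was 0.24 Å too short.

What has become of the bonding in the ring? The charges are IAO charges and the bond orders are of Wiberg's kind, in the IAO basis, at B3LYP-D3(BJ)/def2-SVP. The bond order of C2-C10 at the transition state, 0.23, is smaller than that of N4-C2, 0.32. The atoms that stay in the chain show a bond order of 1.76 for N4-C3 at the transition state, a bond order of 1.44 for C10-C6 and a bond order of 1.06 for C6-C3. The two carbon-oxygen links show a bond order of 2.32 for C2-O8 and a bond order of 2.03 for C10-O9.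

And the charges on the atoms of the breaking bond to nitrogen? The departing carbon appears as C2 with a charge of 0.38 e at the reactant end of the path, beside C2 with a charge of 0.17 e at the transition state. Its ring neighbour appears as N4 with a charge of -0.15 e at the reactant end of the path, beside N4 with a charge of -0.21 e at the transition state.

How far along the path does the transition state stand? The two breaking bonds have a synchronicity of 1.00 at the transition state. N4-C2 has covered 74% of the way to its product bond order at the transition state, and C2-C10 has covered 74% of the way to its product bond order. The two bonds are thus more evenly broken than in the forecast, which had one almost gone and the other largely intact. On average the two breaking bonds stand at 74% of their change in bond order. The blind forecast that the transition state would be central does not hold: the transition state is late.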